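Student: When a paper quotes a barrier for opening this ring, how far does the number depend on the level named beside it?

Tutor: Let us begin with the molecule as drawn, `C[C:3]1(CC(N)=O)[O:2][NH:8]1`. It holds a three-membered ring made of C3, O2 and N8. C3 carries two groups outside the ring: a methyl group and a methylene group that leads on to a primary amide. N8 carries one hydrogen, and O2 is bonded only to its two ring neighbours. Now look at the product, `C/[C:3](CC(N)=O)=[NH+:8]/[O-:2]`. The ring is gone. C3-O2 breaks, and C3-N8 rises to a double bond. O2 stays attached to N8 and is drawn with a negative formal charge, while N8, still holding its hydrogen, is drawn with a positive one. The methyl group, the methylene group and the amide are written the same on both sides of the arrow. All of this happens in the same step, through one saddle point.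

The saddle point and the two minima beside it were optimised at B3LYP-D3(BJ)/def2-SVP, in the gas phase. The other levels are single points on those structures. That leaves your question in a sharper form. How high is the climb from the closed ring to the saddle point at the geometry's own level? What do the other two levels make of the same climb? And what does each level say about the energy difference between ring and open product?

One convention comes before any energy: energies are given in electronic energy at B3LYP-D3(BJ)/def2-SVP in the gas phase, unless something else is named, and a barrier is counted from the minimum at the reactant end of the path.

For the climb, with the saddle point and the minima on both sides kept as optimised at B3LYP-D3(BJ)/def2-SVP, the barrier in electronic energy above the minimum at the reactant end of the path in the gas phase comes to 36.7 kcal/mol at B3LYP-D3(BJ)/def2-SVP, 37.5 kcal/mol at B3LYP/def2-SVP and 40.0 kcal/mol at ωB97M-V/def2-TZVP.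

Next comes the energy of the whole step. The optimisation level yields a -15.7 kcal/mol reaction energy in electronic energy between the minima at the two ends of the path at B3LYP-D3(BJ)/def2-SVP in the gas phase. The second level in our order returns a -15.3 kcal/mol reaction energy in electronic energy between the minima at the two ends of the path at B3LYP/def2-SVP//B3LYP-D3(BJ)/def2-SVP in the gas phase. From the third level comes a -7.9 kcal/mol reaction energy in electronic energy between the minima at the two ends of the path at ωB97M-V/def2-TZVP//B3LYP-D3(BJ)/def2-SVP in the gas phase.

Now the shifts of the barrier against the geometry's own level, in the same order. In electronic energy in the gas phase, the change from B3LYP-D3(BJ)/def2-SVP to B3LYP/def2-SVP//B3LYP-D3(BJ)/def2-SVP moves the barrier, counted from the minimum at the reactant end of the path, by 0.8 kcal/mol, which counts as about the same. For the remaining level, in electronic energy in the gas phase, the change from B3LYP-D3(BJ)/def2-SVP to ωB97M-V/def2-TZVP//B3LYP-D3(BJ)/def2-SVP raises the barrier, counted from the minimum at the reactant end of the path, by 3.3 kcal/mol.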